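In `C/[N:1]=[CH:6]/[CH:7]=[C:5](/C1CC1)[CH3:2]>>C[NH:1]/[CH:6]=[CH:7]\[C:5](C1CC1)=[CH2:2]` the bond to be made is H2-N1 and the bond to be broken is H2-C2. The step drawn here, read from left to right, is a [1,5] sigmatropic shift of hydrogen from a methyl group, cis to the imine carbon and facing the lone pair of nitrogen, to the nitrogen of a 1-azadiene, giving a dienamine. The reactant is an open chain of five atoms in the sequence N1, C6, C7, C5, C2, with double bonds at C6-N1 and C5-C7 and with C2 as a methyl carbon. N1 carries a methyl group besides its double bond to C6. C5 carries a cyclopropyl ring of three carbons; C6 and C7 each bear one hydrogen. H2 passes from C2 to N1. In the product N1 is a neutral amine nitrogen with three single bonds: to its methyl group, to C6 and to the former H2. C6-N1 drops to a single bond, and C7-C6 rises to a double bond. C5-C7 drops to a single bond, and C2-C5 rises to a double bond. In the product C2 is a methylene end. A reaction energy is the difference between the reactant and the product, each at its lowest located minimum; the energies are electronic, in the gas phase; the geometries come from B3LYP-D3(BJ)/def2-SVP and stay the same at both levels. At M06-2X/def2-TZVP this step's reaction energy is 4.4 kcal/mol; at ωB97M-V/def2-TZVP it is 5.5 kcal/mol, a shift of +1.1 kcal/mol. For this class (193 counted steps), the same change of level shifts the reaction energy by +1.1 kcal/mol in the median, by +0.6 kcal/mol to +1.5 kcal/mol in eight of ten; this step is not among those counted; it lies inside that span. As to a further step of the class, the reaction energy at ωB97M-V/def2-TZVP is estimated as the one at M06-2X/def2-TZVP plus 1.1 kcal/mol, give or take 0.5 kcal/mol (how far that span reaches from its median); such a margin covers the move from one level to the other and says nothing of the error left at the second. Worked on this step, 4.4 kcal/mol plus 1.1 kcal/mol makes 5.5 kcal/mol: the value at ωB97M-V/def2-TZVP, to the tenth; without the median shift the two values lie 1.1 kcal/mol apart.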